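Start with what you can read off the drawing, `CC(=O)[C:6]#[N+:9][O-:7].CN(C)C(=O)[C:4]#[N:8]>>CC(=O)[c:6]1[n:9][o:7][c:4](C(=O)N(C)C)[n:8]1`: an acetyl group sits on C6, and a dimethylamide group, joined through its carbonyl carbon, sits on C4.

The step drawn here, read from left to right, is a 1,3-dipolar cycloaddition of a nitrile oxide to a nitrile.

Which molecule is which? The first molecule, `CC(=O)[C:6]#[N+:9][O-:7]`, is the nitrile oxide: a chain of three atoms, C6, N9 and O7, in that order. C6 has two neighbours, N9 and the carbonyl carbon of the acetyl group. N9 carries a formal positive charge. O7, the terminal atom of the chain, carries a formal negative charge. The second molecule, `CN(C)C(=O)[C:4]#[N:8]`, is the nitrile: C4 bears the carbonyl carbon of the dimethylamide group, and N8 is a terminal nitrogen with no substituent. Neither C6 nor C4 carries a hydrogen. Each of the two carbonyl groups stands directly beside a reacting carbon, and neither carbonyl is among the bonds that change.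

What has to happen between these two molecules? The chain has two ends, C6 and O7, and the nitrile has two ends, C4 and N8. Read the labels and you see the pairing: C6 goes with N8, and O7 goes with C4. So C6-N8 forms and O7-C4 forms. C6-N9 is drawn as a triple bond in the nitrile oxide, and it drops to a double bond. N8-C4 is drawn as a triple bond in the nitrile, and it also drops to a double bond. At the saddle point the reacting atoms C6, N9, O7, C4 and N8 form a ring of five atoms.

And what is new in the product, `CC(=O)[c:6]1[n:9][o:7][c:4](C(=O)N(C)C)[n:8]1`? It is an oxadiazole with a five-membered ring, closed by the two new bonds, and it carries no formal charges. O7 now has C4 as its second neighbour, and N8 now bears C6.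

Both barriers count from the separated molecules, at B3LYP-D3(BJ)/def2-SVP, with geometries and harmonic frequencies of that level, as ideal gases at 298.15 K and 1 atm each; in this class two molecules meet at the saddle point.

The Gibbs free energy of activation is the electronic barrier plus the changes in zero-point energy and thermal enthalpy, plus the entropy term, which is minus the temperature times the change in entropy.

The barrier goes from 6.8 kcal/mol in electronic energy to 20.2 kcal/mol in free energy: by +13.4 kcal/mol.

By itself the entropy term is +13.2 kcal/mol: two molecules that moved freely are one unit at the saddle point, and that motion is now vibration.

56 reactions counted for the class: a median correction of +12.7 kcal/mol, four in five between +11.7 kcal/mol and +13.6 kcal/mol; here it lies inside that range.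

A margin of 1.0 kcal/mol around the electronic barrier plus 12.7 kcal/mol took in at least four in five of these reactions: keep it for a further reaction.

For this reaction the sum is 19.5 kcal/mol, the computed barrier 20.2 kcal/mol: a gap of 0.7 kcal/mol, inside the margin.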